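What do these two molecules carry at their reacting atoms, and which bonds change between them?

Read the groups straight off the drawing: `Fc1cccc([N:2]=[N+:4]=[N-:8])c1.C[C:3]1=[CH:1]C1>>C[C@@:3]12C[C@@H:1]1[N:2](c1cccc(F)c1)[N:4]=[N:8]2`. As drawn, from left to right, this step is a 1,3-dipolar cycloaddition of an azide to an alkene.

The molecule on the left is an aryl azide: the chain N2, N4, N8 is attached through N2 to a benzene ring, and that ring carries a fluorine meta to N2. N4 bears a formal positive charge and N8 a formal negative one. Its partner is methylcyclopropene, a three-membered carbon ring with its double bond between C1 and C3. C3 carries the methyl group, C1 carries one hydrogen, and the remaining ring atom is an unlabelled methylene carbon.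

On the right stands one neutral molecule with two fused rings. Two bonds are new, N2-C1 and N8-C3. N2-N4 drops to a single bond, and C1-C3 drops to a single bond. The new ring has five atoms, N2, N4, N8, C3 and C1, and it shares C1-C3 with the three-membered ring. In the product, N2 carries the aryl group beside its bonds to N4 and C1, and C3 carries the methyl group beside its bonds to N8, C1 and the methylene carbon.

The geometries come from B3LYP-D3(BJ)/def2-SVP and stay the same at both levels; electronic energies in the gas phase are used throughout; reaction energies are differences between the separate, relaxed molecules of the two sides. For this step the calculation gives a reaction energy of -51.6 kcal/mol at M06-2X/def2-TZVP and of -55.9 kcal/mol at ωB97M-V/def2-TZVP; that is a shift of -4.3 kcal/mol. Among the 636 steps counted for this class, the shift has its median at -3.4 kcal/mol; -4.0 kcal/mol to -2.8 kcal/mol holds eight of ten; this step, one of those counted, lies under that span. For a further step in this class, take 3.4 kcal/mol off the value at M06-2X/def2-TZVP, and the result estimates that step's reaction energy at ωB97M-V/def2-TZVP, allowing 0.6 kcal/mol, as far as that span reaches from the median; the margin tells how well the one level can stand in for the other in this class, not how accurate either is. Worked on this step, -51.6 kcal/mol less 3.4 kcal/mol makes -55.0 kcal/mol; the value computed at ωB97M-V/def2-TZVP is -55.9 kcal/mol, a gap of 0.9 kcal/mol, outside the margin.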